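Which bonds have to be made and broken in this step, `CC(C)(c1ccc(F)cc1)[C:5]#[CH:8].Cl[B:3](Cl)[Cl:2]>>CC(C)(c1ccc(F)cc1)/[C:5](=[CH:8]/[Cl:2])[B:3](Cl)Cl`?

Two bonds have to be made, C5-B3 and C8-Cl2, and one has to be broken, B3-Cl2.

As drawn, from left to right, this step is a haloboration of an alkyne, boron and the halogen adding to one side over four centres.

Let us take the molecules one at a time, beginning on the left of the arrow. The first is a terminal alkyne, with its triple bond between C5 and C8. C8 is the end of the chain and carries one hydrogen. C5 is attached to a carbon that bears two methyl groups and a phenyl ring, and that ring has a fluorine atom opposite its point of attachment. The second molecule is boron trichloride. B3 is its boron atom, and of the three chlorine atoms on it, Cl2 is the one that reacts.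

Now look to the right of the arrow, where a single molecule stands. Cl2 passes from B3 to C8, and C8 then carries Cl2 and its hydrogen. B3 has three neighbours in the product: C5 and the two remaining chlorine atoms. C5-C8, a triple bond in the alkyne, is drawn as a double bond here. C5 therefore bears the dichloroboryl group and the carbon with the two methyl groups. Across the double bond, the drawing puts Cl2 and B3 on the same side, with the carbon bearing the methyl groups on the side opposite Cl2.

The comparison is of electronic energies in the gas phase; the geometries come from B3LYP-D3(BJ)/def2-SVP and stay the same at both levels; a reaction energy is the difference between the separate, relaxed molecules of the two sides.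

This step's reaction energy reads -19.8 kcal/mol at B3LYP-D3(BJ)/def2-SVP and -15.5 kcal/mol at ωB97M-V/def2-TZVP: the reaction energy shifts by +4.3 kcal/mol.

Among the 87 steps counted for this class, the same change of level shifts the reaction energy by +4.0 kcal/mol in the median, by +3.0 kcal/mol to +4.4 kcal/mol in eight of ten; among those counted, this step lies inside that span.

As to a further step of the class, the reaction energy at ωB97M-V/def2-TZVP is estimated as the one at B3LYP-D3(BJ)/def2-SVP plus 4.0 kcal/mol, with a margin of 1.0 kcal/mol, as far as that span reaches from the median; such a margin covers the move from one level to the other and says nothing of the error left at the second.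

Applied to this step, the rule turns -19.8 kcal/mol into -15.8 kcal/mol (plus 4.0 kcal/mol); the value computed at ωB97M-V/def2-TZVP is -15.5 kcal/mol, a gap of 0.3 kcal/mol, inside the margin; if the 4.0 kcal/mol is left out, the gap comes to 4.3 kcal/mol.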